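Student: What happens, bond by bond, when this small molecule comes apart into three fragments in a single step, and how high is the climb?

Tutor: Let us begin with what the drawing tells us. The reactant is `N[CH:3]([O:4][CH2:2][CH3:8])[NH2:5]`. Its central carbon, C3, carries one hydrogen and three other groups: an amino group with no label, a second amino nitrogen N5, and the oxygen O4. O4 is bonded to an ethyl group, with C2 as its methylene end and C8 as its methyl end. One of the hydrogens on N5 will move, and we will call it H5. The step as drawn is `N[CH:3]([O:4][CH2:2][CH3:8])[NH2:5]>>[H]/[N:5]=[CH:3]/N.[O:4]=[CH2:2].[CH4:8]`.

Now read the bonds off that line. The C8-H5 bond forms. Three bonds break: N5-H5, C3-O4 and C2-C8. C3-N5 rises to a double bond, and C2-O4 rises to a double bond. The fragments are `[H]/[N:5]=[CH:3]/N`, `[CH2:2]=[O:4]` and `[CH4:8]`. At the transition state the reacting atoms N5, H5, C8, C2, O4 and C3 form a ring of six atoms.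

What would one expect from these structures alone? The forecaster reasoned that the lone pairs of the two nitrogens on C3 should push into the C3-O4 bond and loosen it before anything else moved. It expected charge density to gather on O4. That density should then collapse toward a carbon-oxygen double bond and push the methyl fragment out, with H5 sliding from N5 onto C8. The forecaster concluded that the hydrogen transfer and the C2-C8 cleavage should trail the C3-O4 cleavage. It expected a single transition state on a path that would run in two stages, ionisation and then the hydrogen shift with carbon-carbon rupture. The forecaster reasoned that the barrier would be set by the unactivated methyl carbon as a poor acceptor and by the carbon-carbon bond that would have to break. It expected the transition state to sit roughly midway through the bond changes.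

Now to the calculation, and to the conventions we need for walking along its path. Barriers are counted from the minimum at the reactant end of the path; unless something else is named they are given in electronic energy, in the gas phase, at B3LYP-D3(BJ)/def2-SVP. For the bonds, the bond orders are of Wiberg's kind, in the IAO basis.

Keep your eye on the four bonds that form or break: at 1% of the stretch of the path in which the bonds change the electronic energy at B3LYP-D3(BJ)/def2-SVP in the gas phase is 13.5 kcal/mol above the minimum at the reactant end of the path, with C8-H5 at 2.18 Å (bond order 0.01), N5-H5 at 1.01 Å (0.91), C3-O4 at 1.64 Å (0.74), C2-C8 at 1.58 Å (1.00).

Next comes the top of the climb. Where does the transition state lie? The transition state lies at 68% of the stretch of the path in which the bonds change. The blind forecast that the transition state would be central holds: judged by how far the bond changes have come, the transition state is central.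

How high is that saddle point? The calculation gives a 63.1 kcal/mol barrier in electronic energy above the minimum at the reactant end of the path at B3LYP-D3(BJ)/def2-SVP in the gas phase. Right beside it stands a 70.4 kcal/mol barrier in electronic energy above the minimum at the reactant end of the path at ωB97M-V/def2-TZVP//B3LYP-D3(BJ)/def2-SVP in the gas phase. On the height, the blind forecast of 58.0 kcal/mol for the barrier in electronic energy above the minimum at the reactant end of the path at B3LYP-D3(BJ)/def2-SVP in the gas phase came out 5.1 kcal/mol too low.

Now go on beyond the saddle point. There is one more place to stop, and the atom to watch there is H5. Look again at the same four bonds: at 76% of the stretch of the path in which the bonds change the electronic energy at B3LYP-D3(BJ)/def2-SVP in the gas phase is 61.1 kcal/mol above the minimum at the reactant end of the path, with C8-H5 at 1.47 Å (bond order 0.41), N5-H5 at 1.26 Å (0.48), C3-O4 at 2.33 Å (0.08), C2-C8 at 2.35 Å (0.24). At 76% of that stretch the path is not yet at its end: the energy there lies 47.2 kcal/mol above the minimum at the product end of the path. The calculation finds a reaction energy in electronic energy between the minima at the two ends of the path at B3LYP-D3(BJ)/def2-SVP in the gas phase that comes to 13.9 kcal/mol.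

Do the bonds change together or one after the other? Take the two cleavages of the heavy-atom skeleton as a pair: C3-O4 reaches half of its change at 31% of the stretch of the path in which the bonds change, and C2-C8 reaches half of its change at 61% of that stretch. Then take the two bonds to H5 as a second pair: N5-H5 reaches half of its change at 76% of that stretch, and C8-H5 reaches half of its change at 77% of that stretch. For that second pair, along the path N5-H5 and C8-H5 change together. Concerning the sequence of the carbon-oxygen and carbon-carbon cleavages, the blind forecast that C3-O4 would change before C2-C8 along the path holds: along the path C3-O4 changes before C2-C8. As for the shape of the path, the forecast that the path would run in two stages does not hold: along the path the bonds change in one stage.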